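`C[N+:6]([B-:4](F)(F)[CH2:5][C:1](c1ccc(Cl)cc1)=[CH2:9])=[CH2:8]`

C9-C8 has to be made and C5-B4 has to be broken, and you can read both off the reaction as drawn: `C[N+:6]([B-:4](F)(F)[CH2:5][C:1](c1ccc(Cl)cc1)=[CH2:9])=[CH2:8]>>C[N:6]([B:4](F)F)[CH2:8][CH2:9][C:1](c1ccc(Cl)cc1)=[CH2:5]`. As drawn, from left to right, this step is a transfer of the allyl group from boron to the imine carbon within the adduct of an allylborane with an imine, over a ring of six, giving an aminoborane.

What are you looking at on the left? The reactant is a single molecule that carries two formal charges, plus on N6 and minus on B4, and these two atoms are bonded to each other. What does each of them hold? B4 bears two fluorines and C5, a methylene carbon. N6 bears a methyl group and is double-bonded to C8, a methylene end. Now read along the chain from C5. C5 is joined to C1, and C1 carries a chlorophenyl group, with the chlorine para to the ring carbon bonded to C1. C1 also has a double bond to C9, a second methylene end.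

Which atoms have to meet? C9 and C8, the two methylene ends. C9-C8 forms between them, and C5-B4 breaks. C9-C1 drops to a single bond, C1-C5 rises to a double bond, and N6-C8 drops to a single bond.

What is new in the product? A chain runs from N6 through C8 and C9 to C1, and C5 is now the methylene end of the double bond on C1. B4 and N6 bear no formal charge, and B4 has only N6 and the two fluorines as neighbours.

At the saddle point the reacting atoms B4, C5, C1, C9, C8 and N6 form a ring of six, a boat.

One level throughout, B3LYP-D3(BJ)/def2-SVP, geometries and harmonic frequencies included; 298.15 K, an ideal gas at 1 atm; in this class one molecule passes through the saddle point; each barrier is taken from the reactant at its lowest located minimum. To reach a free energy of activation the electronic barrier is corrected for zero-point energy, for thermal enthalpy and, through minus the temperature times its change, for entropy. This step has an electronic barrier of 11.6 kcal/mol; in free energy it stands at 13.6 kcal/mol: a correction of +2.0 kcal/mol. With 192 of the class's steps counted the median correction is +1.6 kcal/mol; four in five range from +1.0 kcal/mol to +2.4 kcal/mol; the step told here lies inside that range. For a further step of the class: its electronic barrier plus 1.6 kcal/mol, margin 0.8 kcal/mol: enough in at least four of five counted steps. The rule's answer for this step is 13.2 kcal/mol, the calculated barrier 13.6 kcal/mol; they part by 0.4 kcal/mol: inside the margin.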